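`[Pd:6]<-1([c:2]2cc3[n+]([O-])c(c(CCOC)[n+](c3cc2Cl)[O-])C(OC)=O)(<-[P:1](c2ccccc2)(c2ccccc2)c2ccccc2)([Br:4])<-[CH:3](C#N)=[CH2:5]1`

On both sides of the step the fused ring system stays whole: a benzene ring bearing chlorine, joined to a pyrazine ring whose nitrogens both carry oxide, with a methyl ester and a methoxyethyl chain on its carbons. The cyano group also stays on C3 throughout. The step is drawn thus: `[Pd:6]<-1([c:2]2cc3[n+]([O-])c(c(CCOC)[n+](c3cc2Cl)[O-])C(OC)=O)(<-[P:1](c2ccccc2)(c2ccccc2)c2ccccc2)([Br:4])<-[CH:3](C#N)=[CH2:5]1>>[Pd:6]1<-2(<-[c:2]3([cH]2c2c(cc3Cl)[n+](c(c(C(=O)OC)[n+]2[O-])CCOC)[O-])[CH2:5][C@@H:3]1C#N)([Br:4])<-[P:1](c1ccccc1)(c1ccccc1)c1ccccc1`. As drawn, the step is an insertion of an alkene into a bond between palladium and an aryl carbon. The ligands of Pd6 at the start include triphenylphosphine and bromide, and beside them Pd6 holds the aryl carbon C2 and, side-on through C3 and C5, the cyano-bearing alkene. Both geometries and energies were produced by a neural network potential named OrbMol v2. As drawn, C2-C5 forms, Pd6-C5 breaks and Pd6-C2 loosens. C5 is a terminal methylene in the start and a link between the ring and C3 in the end, where C3 is a stereocentre carrying hydrogen, cyano, C5 and Pd6. The remaining steps of the cycle were left out. On Pd6, C2 lies opposite Br4 at the start and C3 opposite P1 at the end, and no rearranged form was examined. At the start the alkene already lies near the plane of the other ligands, and the cost of turning it from an upright form is not counted. At the end the ring that moved is held side-on by Pd6, through C2 and a neighbouring carbon, drawn as two arrows.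

The forecaster saw the structures, the type of step, the method and a remark on the start, but no number. The forecaster read a neutral square-planar palladium centre and took the barrier to be mainly the cost of the migration itself. It reasoned that the cyano group lowered the acceptor orbital of the alkene, which helped the aryl migrate to the unsubstituted terminus C5 and left the metal on C3, where the nitrile stabilised the new carbon-metal bond. It judged, however, that the same back-donation also held the alkene more firmly in the start. The aryl ring, poor in electrons with its oxidised nitrogens, ester and chlorine, seemed a weak migrating group, although its pi face could still hold the metal as it shifted, and bromide offered no cationic activation, which pointed to a moderate barrier. The forecaster counted the exchange of a carbon-carbon pi bond for a sigma bond in favour and the strongly donating phosphine facing the new alkyl against, which left a moderate exothermicity. The saddle point was placed early to central, with the aryl staying on the metal throughout and Pd6-C2 stretching only a little.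

The calculation takes up these readings in turn, beginning with the atoms of the migration. C2-C5 is 1.95 Å at the saddle, against 2.73 Å in the first minimum and 1.52 Å in the second minimum. Pd6-C2 runs from 2.02 Å in the first minimum to 2.12 Å in the transition state. At the transition state Pd6-C5 stands at 2.34 Å; it is 2.36 Å in the first minimum and 2.76 Å in the second minimum. The alkene carbons and the new metal-alkyl contact continue the picture. At the transition state C3-C5 comes to 1.43 Å; it is 1.36 Å in the first minimum and 1.52 Å in the second minimum. Pd6-C3 goes from 2.11 Å in the transition structure to 2.06 Å in the second minimum. Set beside these distances, the forecast can be scored at the saddle point on its own terms. The forecast of 2.05 Å for C2-C5 at the transition state was 0.10 Å too long. The forecast of 2.12 Å for Pd6-C2 in the transition structure met the computed value.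

OrbMol v2 aims to copy ωB97M-V/def2-TZVPD, and a small network trained at this level on similar steps corrected the electronic energies. Bromide and phosphine remain on Pd6 across the step, and their distances complete the geometry. Pd6-Br4 is 2.51 Å in the first minimum, 2.45 Å at the saddle and 2.43 Å in the second minimum. At the transition state Pd6-P1 comes to 2.33 Å; it is 2.30 Å in the first minimum and 2.37 Å in the second minimum. Barriers count from the starting minimum, in gas-phase electronic energy, unless said otherwise. The forward step passes over a 13.4 kcal/mol barrier in electronic energy. One initial conformer lies behind the barrier. The same saddle point carries a barrier of 14.4 kcal/mol in free energy (298 K, one atmosphere, low modes after Grimme). The correction enters the electronic energy only, and the thermal terms are the potential's own. The end lies 6.7 kcal/mol below the start in electronic energy, and in free energy at 298 K, end minus start is -5.5 kcal/mol. The second minimum then sits behind an activation barrier of 20.1 kcal/mol in electronic energy for the way back. The energy verdicts follow from these figures. The forecast of 18.0 kcal/mol for the barrier in electronic energy turned out 4.6 kcal/mol too high. The guess of -10.0 kcal/mol for end minus start in electronic energy proved 3.3 kcal/mol too low.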